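Notes to self on what "the barrier" means for this cycloaddition, `Fc1ccccc1[C:2]#[N+:6][O-:9].O=C[C:1](Cl)=[CH2:5]>>O=C[C@:1]1(Cl)[C:2](c2ccccc2F)=[N:6][O:9][CH2:5]1`. Start from the drawings. In `Fc1ccccc1[C:2]#[N+:6][O-:9]` the carbon C2 carries the fluorophenyl ring and is followed by N6 and then O9, with the formal plus on nitrogen and the minus on oxygen. In `O=C[C:1](Cl)=[CH2:5]` the alkene carbon C1 bears both the chlorine and the aldehyde group, while C5 is a plain methylene end. C2-C1 forms and O9-C5 forms, so a five-membered ring closes, and C1 ends up with four non-hydrogen neighbours in `O=C[C@@]1(Cl)CON=C1c1ccccc1F`. The saddle point is the one with the aldehyde carbonyl s-trans to the reacting alkene double bond, and it has a ring of five reacting atoms.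

Before any numbers, the forecast. The forecaster reasoned that two pi bonds are traded for two sigma bonds, so the step should release a good deal of energy. It thought that the quaternary carbon with chlorine and aldehyde would take some of that gain back. For the barrier, the forecaster argued that the conjugated aldehyde should speed up the addition. It reasoned that the fluorophenyl group and the s-trans arrangement would bring effects that roughly cancel, so a value typical of an activated nitrile oxide addition was expected.

Convention for everything below: unless something else is named, an energy here is an electronic energy at ωB97M-V/def2-TZVP on geometries from B3LYP-D3(BJ)/def2-SVP in the gas phase, and a barrier is counted from the separated molecules. The saddle point then stands at a barrier of 9.5 kcal/mol in electronic energy above the separated molecules at ωB97M-V/def2-TZVP//B3LYP-D3(BJ)/def2-SVP in the gas phase. On the height of that climb, the blind forecast of 10.0 kcal/mol for the barrier in electronic energy above the separated molecules at ωB97M-V/def2-TZVP//B3LYP-D3(BJ)/def2-SVP in the gas phase came out 0.5 kcal/mol too high, which counts as a hit. The blind forecast of -45.0 kcal/mol for the reaction energy in electronic energy between the separate, relaxed molecules of the two sides at ωB97M-V/def2-TZVP//B3LYP-D3(BJ)/def2-SVP in the gas phase came out 0.1 kcal/mol too low, which counts as a hit.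

Now the kinds of energy, same saddle point throughout. With the vibrational ground state included, going from electronic energy to electronic energy with zero-point energy at B3LYP-D3(BJ)/def2-SVP in the gas phase moves the barrier, counted from the separated molecules, by 0.8 kcal/mol, which counts as about the same. Next, going from electronic energy to enthalpy at B3LYP-D3(BJ)/def2-SVP in the gas phase moves the barrier, counted from the separated molecules, by 0.3 kcal/mol, which counts as about the same. The free energy is a different matter: I get a barrier of 23.9 kcal/mol in free energy (harmonic, 1 atm) above the separated molecules at ωB97M-V/def2-TZVP//B3LYP-D3(BJ)/def2-SVP in the gas phase. Treating the low modes after Grimme yields a barrier of 24.5 kcal/mol in free energy (low modes after Grimme, 1 atm) above the separated molecules at ωB97M-V/def2-TZVP//B3LYP-D3(BJ)/def2-SVP in the gas phase. The standard state of a free energy for dissolved species is a fixed reference concentration of one mole per litre, in place of a reference pressure for a gas. With that state the harmonic value becomes a barrier of 22.0 kcal/mol in free energy (harmonic, 1 M) above the separated molecules at ωB97M-V/def2-TZVP//B3LYP-D3(BJ)/def2-SVP in the gas phase.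

Then the level of theory: on the geometries optimised at B3LYP-D3(BJ)/def2-SVP, the saddle point's and those of the minima on both sides, the barrier in electronic energy above the separated molecules in the gas phase comes to 6.2 kcal/mol at B3LYP-D3(BJ)/def2-SVP, 14.3 kcal/mol at B3LYP/6-31G(d), 9.8 kcal/mol at M06-2X/6-311+G(d,p), 13.7 kcal/mol at ωB97X-D/def2-TZVP and 9.5 kcal/mol at ωB97M-V/def2-TZVP. Last the solvent models, where going from the gas phase to the SMD (solvation model based on density) continuum model of acetonitrile at B3LYP-D3(BJ)/def2-SVP, in electronic energy, moves the barrier, counted from the separated molecules, by 0.1 kcal/mol, which counts as about the same, and going from the gas phase to the SMD (solvation model based on density) continuum model of toluene at B3LYP-D3(BJ)/def2-SVP, in electronic energy, moves the barrier, counted from the separated molecules, by 0.9 kcal/mol, which counts as about the same.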